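`COc1ccccc1[C:4]1=[CH:5][CH2:2][CH2:3]1`

Which bonds among C2, C3, C4 and C5 have to be made and broken in `COc1ccccc1[C:4]1=[CH:5][CH2:2][CH2:3]1>>COc1ccccc1[C:4]([CH:5]=[CH2:2])=[CH2:3]`, and what barrier does this step have? The step drawn here, read from left to right, is an electrocyclic ring opening of a cyclobutene. The bond that has to be broken is C2-C3, and no bond has to be made between atoms that are apart in the reactant. The other three changes are changes of order between atoms that are already joined: C2-C5, C4-C3 and C5-C4.

The reactant holds a four-membered ring of carbon atoms, closed in the sequence C4, C5, C2, C3. C4 and C5 share the double bond of this ring. C2 and C3 are methylene carbons, each bearing two hydrogens, and the single bond that joins them lies opposite that double bond. C5 bears one hydrogen. C4 bears no hydrogen: its substituent outside the ring is a benzene ring, attached through one ring carbon, with a methoxy group on the neighbouring ring carbon, ortho to the attachment. The benzene ring and its methoxy group are drawn alike on both sides of the arrow, and none of their atoms carries a label.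

With C2-C3 broken, the four-membered ring is gone and the four labelled carbons form an open chain. C2-C5 rises to a double bond, C4-C3 rises to a double bond, and C5-C4 drops to a single bond. The product is a diene with a methylene group at each end, and it keeps the methoxy-bearing benzene ring on C4.

On geometries from B3LYP-D3(BJ)/def2-SVP throughout: electronic energies in the gas phase, with barriers from the reactant at its lowest located minimum. This step's barrier reads 37.6 kcal/mol at B3LYP/def2-SVP and 36.8 kcal/mol at B3LYP-D3(BJ)/def2-SVP, a move by -0.8 kcal/mol. Among the 208 steps of its class computed alike the median move is -0.7 kcal/mol; between -1.0 kcal/mol and +0.1 kcal/mol lie eight of ten: this step lies inside that span. In eight of ten or more of these steps the class's median, added to the barrier at B3LYP/def2-SVP, gave the barrier at B3LYP-D3(BJ)/def2-SVP to within 0.8 kcal/mol: on a next step of the class computed alike allow for that much. On this step itself 37.6 kcal/mol with the median added gives 36.9 kcal/mol, 0.1 kcal/mol from the 36.8 kcal/mol at B3LYP-D3(BJ)/def2-SVP: within that allowance.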